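In `CC(=O)[C:4]#[N+:8][O-:3]` the carbon C4 bears an acetyl group and is drawn with a triple bond to N8, which carries a formal positive charge and is bonded to the negatively charged O3. In `COC(=O)[C:9]#[C:2]C(F)(F)F` the triple bond C9-C2 has a methyl ester group on C9 and a trifluoromethyl group on C2. Both ends of the alkyne and the carbon end of the three-atom unit thus each have a substituent attached through carbon, and only O3 is a bare terminus. The product `COC(=O)[c:9]1[c:4](C(C)=O)[n:8][o:3][c:2]1C(F)(F)F` is a ring of five members as drawn, in which the acetyl group and the ester group stand on neighbouring carbons and the trifluoromethyl group stands on the carbon next to oxygen. Two bonds must be made to reach it: C4-C9 forms and O3-C2 forms. In the drawn structures C4-N8 drops to a double bond, and so does C9-C2. At the saddle point the reacting atoms C4, N8, O3, C2 and C9 form a ring of five atoms. The saddle point and the minima on both sides were optimised at B3LYP-D3(BJ)/def2-SVP in the gas phase; every other level enters as a single point on these structures.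

How high is the barrier of this step, and by how much does the number differ when the energy is evaluated at another level? As a convention, what follows is electronic energy at B3LYP-D3(BJ)/def2-SVP in the gas phase wherever nothing else is named, with each barrier counted from the separated molecules. The two other levels keep the same functional with its dispersion term and differ in basis set; they are taken in turn, and the shifts come before the absolute values. For the Pople-type basis, in electronic energy in the gas phase, the change from B3LYP-D3(BJ)/def2-SVP to B3LYP-D3(BJ)/6-31G(d)//B3LYP-D3(BJ)/def2-SVP lowers the barrier, counted from the separated molecules, by 1.4 kcal/mol. For the triple-zeta basis, in electronic energy in the gas phase, the change from B3LYP-D3(BJ)/def2-SVP to B3LYP-D3(BJ)/def2-TZVP//B3LYP-D3(BJ)/def2-SVP raises the barrier, counted from the separated molecules, by 3.3 kcal/mol. As for the barriers themselves, with the saddle point and the minima on both sides kept as optimised at B3LYP-D3(BJ)/def2-SVP, the barrier in electronic energy above the separated molecules in the gas phase comes to 4.5 kcal/mol at B3LYP-D3(BJ)/def2-SVP, 3.1 kcal/mol at B3LYP-D3(BJ)/6-31G(d) and 7.8 kcal/mol at B3LYP-D3(BJ)/def2-TZVP.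

What does the step release between separate reactants and the product? The geometry's own level yields a reaction energy in electronic energy between the separate, relaxed molecules of the two sides at B3LYP-D3(BJ)/def2-SVP in the gas phase that comes to -84.2 kcal/mol. The first of the single points gives a reaction energy in electronic energy between the separate, relaxed molecules of the two sides at B3LYP-D3(BJ)/6-31G(d)//B3LYP-D3(BJ)/def2-SVP in the gas phase that comes to -87.3 kcal/mol. The second single point has a reaction energy in electronic energy between the separate, relaxed molecules of the two sides at B3LYP-D3(BJ)/def2-TZVP//B3LYP-D3(BJ)/def2-SVP in the gas phase that comes to -77.3 kcal/mol. Outside that comparison, ωB97M-V/def2-TZVP, which benchmarks usually find more accurate, gives this step a reaction energy of -89.3 kcal/mol on the same geometries. ωB97M-V/def2-TZVP also gives this step a barrier of 8.2 kcal/mol, though it may overshoot there.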